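`C[C:1]1=[CH:2][CH:6]=[CH:8][C@@H:4]1[SiH3:7]`

The silyl group stands on C4, a ring carbon that also carries one hydrogen. C1, next to C4 in the five-membered ring, bears the methyl group, and C8, the neighbour of C4 on the other side, carries only hydrogen. The step as drawn is `C[C:1]1=[CH:2][CH:6]=[CH:8][C@@H:4]1[SiH3:7]>>C[C:1]1=[CH:4][C@@H:8]([SiH3:7])[CH:6]=[CH:2]1`. The step drawn here, read from left to right, is a [1,5]-sigmatropic shift of a silyl group around a cyclopentadiene ring.

Read from the two structures, Si7-C4 breaks and Si7-C8 forms in the same step. C4-C1 and C6-C2 each rise to a double bond, while C8-C6 and C2-C1 each drop to a single bond. The methyl group stays on C1, which ends one ring atom removed from the silyl-bearing C8. How high is the saddle point between these two structures, what energy separates them, and how far do those numbers differ from level to level?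

The saddle point and the minima on both sides were optimised at B3LYP-D3(BJ)/def2-SVP, and every other level below is a single point on those geometries. Unless something else is named, an energy here is an electronic energy at B3LYP-D3(BJ)/def2-SVP in the gas phase, and a barrier is counted from the reactant at its lowest located minimum. For the step itself, the calculation arrives at a barrier of 14.9 kcal/mol in electronic energy above the reactant at its lowest located minimum at B3LYP-D3(BJ)/def2-SVP in the gas phase. Beside it stands a reaction energy in electronic energy between the separate, relaxed molecules of the two sides at B3LYP-D3(BJ)/def2-SVP in the gas phase that comes to 0.1 kcal/mol.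

Now the single points, beginning with the two levels whose names begin as the name of the geometry's own level does. The first of them yields a barrier of 14.8 kcal/mol in electronic energy above the reactant at its lowest located minimum at B3LYP/6-31G(d)//B3LYP-D3(BJ)/def2-SVP in the gas phase. Paired with it is a reaction energy in electronic energy between the separate, relaxed molecules of the two sides at B3LYP/6-31G(d)//B3LYP-D3(BJ)/def2-SVP in the gas phase that comes to -0.7 kcal/mol. Set against B3LYP-D3(BJ)/def2-SVP, B3LYP/6-31G(d)//B3LYP-D3(BJ)/def2-SVP moves the barrier, counted from the reactant at its lowest located minimum, by 0.2 kcal/mol, which counts as about the same, both in electronic energy in the gas phase. The second yields a barrier of 14.7 kcal/mol in electronic energy above the reactant at its lowest located minimum at B3LYP-D3(BJ)/def2-TZVP//B3LYP-D3(BJ)/def2-SVP in the gas phase. Its partner is a reaction energy in electronic energy between the separate, relaxed molecules of the two sides at B3LYP-D3(BJ)/def2-TZVP//B3LYP-D3(BJ)/def2-SVP in the gas phase that comes to -0.1 kcal/mol. Set against B3LYP-D3(BJ)/def2-SVP, B3LYP-D3(BJ)/def2-TZVP//B3LYP-D3(BJ)/def2-SVP moves the barrier, counted from the reactant at its lowest located minimum, by 0.2 kcal/mol, which counts as about the same, both in electronic energy in the gas phase.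

A new name enters next, taken one basis set after the other. For the first of these the calculation returns a barrier of 12.9 kcal/mol in electronic energy above the reactant at its lowest located minimum at M06-2X/6-31G(d)//B3LYP-D3(BJ)/def2-SVP in the gas phase. Alongside stands a reaction energy in electronic energy between the separate, relaxed molecules of the two sides at M06-2X/6-31G(d)//B3LYP-D3(BJ)/def2-SVP in the gas phase that comes to 0.1 kcal/mol. Set against B3LYP-D3(BJ)/def2-SVP, M06-2X/6-31G(d)//B3LYP-D3(BJ)/def2-SVP lowers the barrier, counted from the reactant at its lowest located minimum, by 2.0 kcal/mol, both in electronic energy in the gas phase. The second of the pair returns a barrier of 12.6 kcal/mol in electronic energy above the reactant at its lowest located minimum at M06-2X/def2-TZVP//B3LYP-D3(BJ)/def2-SVP in the gas phase. With it comes a reaction energy in electronic energy between the separate, relaxed molecules of the two sides at M06-2X/def2-TZVP//B3LYP-D3(BJ)/def2-SVP in the gas phase that comes to 0.1 kcal/mol. Set against B3LYP-D3(BJ)/def2-SVP, M06-2X/def2-TZVP//B3LYP-D3(BJ)/def2-SVP lowers the barrier, counted from the reactant at its lowest located minimum, by 2.4 kcal/mol, both in electronic energy in the gas phase.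

One name is left to visit. Here the saddle point stands at a barrier of 14.2 kcal/mol in electronic energy above the reactant at its lowest located minimum at ωB97X-D/def2-TZVP//B3LYP-D3(BJ)/def2-SVP in the gas phase. The two sides are separated by a reaction energy in electronic energy between the separate, relaxed molecules of the two sides at ωB97X-D/def2-TZVP//B3LYP-D3(BJ)/def2-SVP in the gas phase that comes to -0.1 kcal/mol. Set against B3LYP-D3(BJ)/def2-SVP, ωB97X-D/def2-TZVP//B3LYP-D3(BJ)/def2-SVP moves the barrier, counted from the reactant at its lowest located minimum, by 0.7 kcal/mol, which counts as about the same, both in electronic energy in the gas phase.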